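`c1cncc([C:1]2=[CH:9][CH:4]=[CH:8][C@H:2]2[SiH3:5])c1>>c1cncc([C@@:1]2([SiH3:5])[CH:2]=[CH:8][CH:4]=[CH:9]2)c1`

`CO[C:1]1=[CH:9][CH:4]=[CH:8][C@@H:2]1[SiH3:5]>>CO[C@@:1]1([SiH3:5])[CH:9]=[CH:4][CH:8]=[CH:2]1`

Each of the two reactions drawn here, read from left to right, is a [1,5]-sigmatropic shift of a silyl group around a cyclopentadiene ring.

The single change between the two structures is the group on C1. The 3-pyridyl member carries there a six-membered ring with one nitrogen, whose point of attachment stands two ring bonds from that nitrogen; the methoxy member carries a methoxy group, bound to C1 through its oxygen. Each reactant is a cyclopentadiene, a five-membered carbon ring made up of C1, C9, C4, C8 and C2, with double bonds between C1 and C9 and between C4 and C8. C2 is the saturated ring carbon: it bears one hydrogen and the silyl group, whose silicon is Si5, and it is bonded directly to C1. In both reactions Si5-C2 breaks and Si5-C1 forms. C1-C9 drops to a single bond, as does C4-C8; C2-C8 rises to a double bond, as does C9-C4. The changed group thus sits on an atom that gains a bond, C1, and next to the atom that loses one, C2. Each product is again a cyclopentadiene, with C1 as its saturated ring carbon, bearing both the silyl group and the changed group, while C2 keeps its hydrogen.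

Both media are asked on one set of geometries, optimised in the gas phase; all barriers here are electronic energies from one level, B3LYP-D3(BJ)/def2-SVP; which barrier is the lower is said only for gaps over 1.0 kcal/mol; a barrier means, for both members, the height above the reactant at its lowest located minimum.

In the gas phase, the 3-pyridyl member has a barrier of 17.2 kcal/mol and the methoxy member one of 20.9 kcal/mol, a gap of 3.7 kcal/mol with the 3-pyridyl member as the lower.

In a conductor-like polarizable continuum model of acetonitrile the barrier is 17.3 kcal/mol for the 3-pyridyl member and 20.9 kcal/mol for the methoxy member: the two lie 3.6 kcal/mol apart, and the 3-pyridyl member has the lower barrier.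

Going from the gas phase to the conductor-like model of acetonitrile, the barrier of the 3-pyridyl member moves by +0.1 kcal/mol, that of the methoxy member by 0.0 kcal/mol; with its sign, as the methoxy member's barrier less the 3-pyridyl member's, the gap reads +3.7 kcal/mol and then +3.6 kcal/mol: a move of 0.1 kcal/mol.

Taking the counted pairs of the class together, 132 pairs of 107 reactions, the sizes of the moves have these medians: 0.1 kcal/mol for a barrier, 0.2 kcal/mol for a gap; for eight of ten gaps the move is 0.5 kcal/mol or less; among the 98 pairs with a called gap in the gas phase the order is the same in the conductor-like model of acetonitrile for 95, the other way round for none and too close to call for 3; this pair is among those counted.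

Turning to a further pair of the class, the gap in the conductor-like model of acetonitrile is usually found within 0.5 kcal/mol of the gap in the gas phase; the barriers themselves move no further in this class: 0.1 kcal/mol in the median against 0.2 kcal/mol; what is counted is how the change of medium carries through a pair, not the error of the continuum model.

This pair's own move of the gap, 0.1 kcal/mol, lies within the 0.5 kcal/mol of eight in ten; and the order stands: the lower barrier is the 3-pyridyl member's in the gas phase and in the conductor-like model of acetonitrile.

How often such an estimate holds was counted on some computed cases of the class; for further cases it may hold less often.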